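Start with the groups on and next to the reacting atoms, which you can read straight off the drawing: `CO[C:11]1=[CH:7][C@@H:1]2[CH:2]=[CH:5][C@@:3]1(C)[O:4][C:6]2=O>>CO[c:11]1[c:3](C)[cH:5][cH:2][cH:1][cH:7]1.O=[C:6]=[O:4]`. The step drawn here, read from left to right, is a retro-Diels-Alder loss of carbon dioxide from the bicyclic adduct of a 2-pyrone and an alkyne.

What sits at the reacting atoms? C3 is a bridgehead carbon bearing a methyl group and the oxygen O4, and its neighbour C11 bears a methoxy group and is double-bonded to C7. C1, the other bridgehead, bears one hydrogen and the carbonyl carbon C6. Three bridges link C1 and C3: the alkene carbons C2 and C5, the alkene carbons C7 and C11, and the ester link of O4 and C6. Which bonds break? You can see two: C1-C6 and C3-O4. The ester link leaves as carbon dioxide, in which O4-C6 rises to a double bond. What is new in the other product? The six carbons C1, C2, C5, C3, C11 and C7 now form a benzene ring, with hydrogen on C1 and the methyl group on C3, beside the methoxy group on C11.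

On geometries from B3LYP-D3(BJ)/def2-SVP throughout: electronic energies in the gas phase, with barriers from the reactant at its lowest located minimum. +5.2 kcal/mol: by so much this step's barrier moves from B3LYP-D3(BJ)/def2-SVP, 13.7 kcal/mol, to ωB97M-V/def2-TZVP, 18.9 kcal/mol. Eight of ten of the 357 steps of its class computed alike show a move between +4.3 kcal/mol and +5.3 kcal/mol, with a median of +4.8 kcal/mol: this step lies inside that span. The barrier at ωB97M-V/def2-TZVP of a next step computed alike is estimated by its barrier at B3LYP-D3(BJ)/def2-SVP with the class's median added, give or take 0.5 kcal/mol: of the steps counted, eight of ten or more bear that out. Taken as it is, this step's barrier at B3LYP-D3(BJ)/def2-SVP misses the one at ωB97M-V/def2-TZVP by 5.2 kcal/mol; the sum with the median, 18.5 kcal/mol, is 0.4 kcal/mol off, within the allowance. This step belongs to the 357 steps counted.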